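The diene `N#C[C:6]1=[CH:3][CH:1]=[CH:8]C1` is a five-membered ring that carries a cyano group on C6, one end of its four-carbon diene unit; the other end, C8, bears only a hydrogen. The alkene `N#C[CH:9]=[CH2:7]` has a cyano group on C9 and a plain methylene end at C7. In every path two new bonds tie the diene ends to the alkene carbons and a bridged bicyclic product results.

Which bonds does each path make? In the two meta paths C6-C7 forms and C8-C9 forms, as in `N#C[C:6]1=[CH:3][CH:1]=[CH:8]C1.N#C[CH:9]=[CH2:7]>>N#C[C@@:6]12C[C@@H:8]([CH:1]=[CH:3]1)[C@@H:9](C#N)[CH2:7]2`. In the two ortho paths C6-C9 forms and C8-C7 forms, which puts the two cyano groups on neighbouring carbons, as in `N#C[C@@H]1C[C@H]2C=C[C@]1(C#N)C2`. Each pairing comes in an endo and an exo version, which gives four paths from the same two molecules. In all four the reacting atoms form a ring of six atoms at the transition state.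

What would one expect from the structures alone? The forecaster reasoned that C8 and C7 should be the reactive ends of their partners, so that their pairing should help the ortho arrangement. It thought that the endo approach should have an edge within each pairing. The forecaster expected all four barriers to lie close together.

For the energies, the level is ωB97M-V/def2-TZVP//B3LYP-D3(BJ)/def2-SVP in the gas phase and the energies are given in electronic energy, unless something else is named; a barrier is counted from the separated molecules. On the ranking, the blind forecast that the barriers would rise in the order the endo ortho path, the endo meta path, the exo ortho path and the exo meta path does not hold: in rising order of the barrier in electronic energy above the separated molecules at ωB97M-V/def2-TZVP//B3LYP-D3(BJ)/def2-SVP in the gas phase: the endo meta path, 16.2 kcal/mol, and the endo ortho path, 16.3 kcal/mol, and the exo meta path, 16.3 kcal/mol, about the same; the exo ortho path, 17.6 kcal/mol.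

How do the new bonds stand at the saddle points of the meta paths? In the optimised structure, C6-C7 at the transition state of the endo meta path, 2.15 Å, is shorter than C8-C9, 2.26 Å. The exo version shows 2.14 Å for C6-C7 and 2.27 Å for C8-C9 at the transition state of the exo meta path. On the place of these saddle points along the way, by bond order is meant the Wiberg bond order in the IAO basis, by charge the IAO charge, at B3LYP-D3(BJ)/def2-SVP. By that measure the transition state of the endo meta path is central, and the transition state of the exo meta path is central.

And in the ortho paths? Here C6-C9 at the transition state of the endo ortho path, 2.44 Å, is longer than C8-C7, 2.04 Å, and at the transition state of the endo ortho path, C8-C7 is further along than C6-C9. For its exo partner, C6-C9 at the transition state of the exo ortho path, 2.46 Å, is longer than C8-C7, 2.04 Å, and at the transition state of the exo ortho path, C6-C9 is less advanced than C8-C7. In addition the transition state of the endo ortho path is early, and the transition state of the exo ortho path is early.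

Where do the products end up? The calculation finds, in rising order of the reaction energy in electronic energy between the separate, relaxed molecules of the two sides at ωB97M-V/def2-TZVP//B3LYP-D3(BJ)/def2-SVP in the gas phase: the endo meta path, -28.2 kcal/mol, and the exo meta path, -28.1 kcal/mol, about the same; the endo ortho path, -27.0 kcal/mol, and the exo ortho path, -26.3 kcal/mol, about the same.

How wide is the whole spread of barriers? The four paths span a range of 1.4 kcal/mol between the lowest and the highest value of the barrier in electronic energy above the separated molecules at ωB97M-V/def2-TZVP//B3LYP-D3(BJ)/def2-SVP in the gas phase in the series.

What remains is the pair of endo paths. Between them, the barrier in electronic energy above the separated molecules at ωB97M-V/def2-TZVP//B3LYP-D3(BJ)/def2-SVP in the gas phase of the endo ortho path and that of the endo meta path lie 0.1 kcal/mol apart, which counts as about the same. The endo meta path and the endo ortho path lie too close to name a winner.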